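Read as drawn, `CC/[CH:4]=[C:7](\F)[CH+][CH:3]=[CH2:9]>>CC[C@H:4]1[CH2:9][CH+:3]C=[C:7]1F` carries an ethyl group on C4 and a fluorine atom on C7, the carbon bonded to C4, while C9 is an unsubstituted methylene end.

The step drawn here, read from left to right, is a 4 pi electrocyclic ring closure of a pentadienyl cation.

The reactant is an open-chain cation. Its five-carbon backbone runs through C9, C3, an unlabelled carbon bearing one hydrogen, C7 and C4, and the ethyl group continues the chain at the C4 end. The positive charge is drawn on the unlabelled carbon, which stands between the two double bonds, C9-C3 on one side and C7-C4 on the other. C3 bears one hydrogen and is bonded directly to the charged carbon. C7 is bonded to the charged carbon from the other side, so the fluorine stands one atom away from the drawn charge. C4 bears one hydrogen besides the ethyl group. C7 is an inner atom of the backbone, and no new bond reaches it.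

The two ends of the backbone, C9 and C4, are the atoms that become bonded. One bond forms, C9-C4, and no bond breaks. C9-C3 drops to a single bond, and C7-C4 drops to a single bond.

The new C9-C4 bond closes a five-membered carbon ring. C4 is now a drawn stereocentre bearing the ethyl group and one hydrogen, C9 is a ring methylene, and C3 carries the drawn positive charge. The double bond now joins C7, still bearing fluorine, to the unlabelled carbon.

Gas phase, electronic energies, barriers from the reactant at its lowest located minimum; the geometries come from B3LYP-D3(BJ)/def2-SVP.

Between B3LYP-D3(BJ)/def2-SVP and B3LYP-D3(BJ)/def2-TZVP this step's barrier moves by 0.0 kcal/mol: from 14.3 kcal/mol to 14.3 kcal/mol.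

Over 188 steps of the class, computed alike, that change has a median of 0.0 kcal/mol; its middle eight tenths run from -0.8 kcal/mol to +0.4 kcal/mol: this step lies inside that span.

A small median move, 0.0 kcal/mol: what counts on a next step of this class computed alike is the allowance, 0.8 kcal/mol around the barrier at B3LYP-D3(BJ)/def2-SVP with the median added: it held in eight of ten or more of these steps.

For this step too the sum came within the allowance: 14.3 kcal/mol, 0.0 kcal/mol from its barrier at B3LYP-D3(BJ)/def2-TZVP; with nothing added the two barriers lie 0.0 kcal/mol apart; this step is one of the 188 steps counted.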